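Notes to self on this pair.

`CCC[C:4]#[N+:5][S-:9].c1coc([CH:7]=[CH2:1])c1>>CCC[C:4]1=[N:5][S:9][CH2:1][C@H:7]1c1ccco1`

`CCC[C:4]#[N+:5][S-:9].O=C[CH:7]=[CH2:1]>>CCC[C:4]1=[N:5][S:9][CH2:1][C@H:7]1C=O`

Taken from left to right as drawn, each of the two reactions is a 1,3-dipolar cycloaddition of a nitrile sulfide to an alkene.

The 2-furyl member and the formyl member, drawn in that order, share their left-hand start: the nitrile sulfide, with a propyl chain on C4, C4 triple-bonded to N5, and S9 attached to N5, drawn with a positive charge on N5 and a negative charge on S9. Beside it stands an alkene with the double bond C7-C1. C1 is a methylene end, and C7 carries one hydrogen plus the group that varies. The right-hand side of each reaction is one neutral molecule, a five-membered ring running C4, N5, S9, C1, C7 and back to C4. Two bonds form: C4-C7 and S9-C1. Nothing breaks outright. C4-N5, triple on the left, is a double bond on the right, and C7-C1 drops to a single bond. The two formal charges are gone. The one group changed between the reactions is the substituent on C7: a 2-furyl group in the 2-furyl member, a formyl group in the formyl member. On the left it sits directly on the alkene carbon C7, an atom whose bonds change. On the right it sits on that same atom, now a ring carbon bonded to both C4 and C1.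

Only the medium changes; the reaction energies stay electronic and at B3LYP-D3(BJ)/def2-SVP; one definition serves both members: right-hand side less left-hand side, taken between the separate, relaxed molecules of the two sides; reactants and products keep their gas-phase structures, and the solvent model is applied to these in a single-point calculation; two reaction energies within 1.0 kcal/mol of each other are too close to call; otherwise the more negative one is named as the lower.

In the gas phase, -39.1 kcal/mol is computed as the reaction energy of the 2-furyl member, -40.1 kcal/mol as that of the formyl member, 1.0 kcal/mol from each other: no lower member is named.

In a conductor-like polarizable continuum model of toluene the 2-furyl member shows a reaction energy of -37.2 kcal/mol, the formyl member one of -38.3 kcal/mol: a difference of 1.1 kcal/mol, and the formyl member lies lower.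

The difference, the formyl member's reaction energy less the 2-furyl member's, is itself a reaction energy: that of a formal exchange, the formyl member's reaction run forwards and the 2-furyl member's run backwards.

As the medium changes, the 2-furyl member's reaction energy shifts by +1.9 kcal/mol, the formyl member's by +1.8 kcal/mol: the difference goes from -1.0 kcal/mol to -1.1 kcal/mol, a change of 0.1 kcal/mol.

In this class, where 1,131 pairs of 621 reactions are counted, by size, reaction energies shift by 1.4 kcal/mol in the median and differences change by 0.4 kcal/mol; eight in ten differences change by no more than 0.8 kcal/mol; for the 879 pairs that can be ranked in the gas phase, the ranking in the conductor-like model of toluene is the same in 854, reversed in 1 and too close to call in 24; the pairs counted for the class include this pair.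

If a further pair from the class is to be judged, estimate the difference in the conductor-like model of toluene by the one in the gas phase; eight times out of ten the two lie within 0.8 kcal/mol; of the 879 ranked pairs the ranking survives in 854; one reaction energy alone shifts by 1.4 kcal/mol in the median, at least double the 0.4 kcal/mol of a difference; the counts compare one setting with the other and give no verdict on the continuum model.

Carried over unchanged, this pair's difference would be off by 0.1 kcal/mol, within the 0.8 kcal/mol allowed; and a ranking is possible in the conductor-like model of toluene (the formyl member lower) but not in the gas phase.

How often such an estimate holds was counted on some computed cases of the class; for further cases it may hold less often.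

With the geometries unchanged, a better level, ωB97M-V/def2-TZVP, gives gas-phase reaction energies of -47.0 kcal/mol for the 2-furyl member and -46.7 kcal/mol for the formyl member. In toluene, by the same solvent shifts as above, they become -45.1 kcal/mol for the 2-furyl member and -44.9 kcal/mol for the formyl member, so there the two reaction energies are too close to rank.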